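In `CC(=O)[C@:1](C)([CH3:6])[N+:8](C)(C)[O-:4]>>CC(=O)[C:1](C)=[CH2:6].C[N:8](C)[OH:4]`, O4-H6 forms, C1-N8 breaks and C6-H6 breaks. As drawn, from left to right, this step is a Cope elimination. The left side is one molecule, `CC(=O)[C:1](C)([CH3:6])[N+:8](C)(C)[O-:4]`, a tertiary amine oxide. Its nitrogen N8 bears a formal positive charge, and its oxygen O4, bonded to N8 alone, bears a formal negative charge. C1 is a quaternary carbon: N8, an acetyl group, a methyl group and the methyl carbon C6 are attached to it. C6 is the carbon that carries H6, and O4 is the atom that receives it. The right side is two molecules. One is `[CH2:6]=[C:1](C)C(C)=O`, an unsaturated methyl ketone with no nitrogen in it, and the other is `C[N:8](C)[OH:4]`, dimethylhydroxylamine, which carries no formal charge. C1-N8 breaks, and this parts the nitrogen and its two methyl groups from the carbon skeleton. C6-H6 breaks in the same step, and C6 becomes a methylene end. O4-H6 forms as a new bond, and the negatively charged oxygen becomes a hydroxyl group on N8. C6-C1 rises to a double bond, which stands directly beside the carbonyl group of the acetyl group on C1. A single level serves throughout, B3LYP-D3(BJ)/def2-SVP in the gas phase, for geometries and harmonic frequencies too; the class is one in which one molecule becomes two; the two reaction energies told here are taken between the separate, relaxed molecules of the two sides, as the product side's energy less the reactant side's; free energies are for ideal gases at 298.15 K, each species at 1 atm. In electronic energy the reaction energy is 3.1 kcal/mol, in free energy -14.0 kcal/mol: this step's correction comes to -17.1 kcal/mol. One molecule ends as two, so vibration has turned into free motion: the entropy term alone comes to -14.9 kcal/mol; the rest of the correction, -2.2 kcal/mol, is zero-point energy and thermal enthalpy. Class aside, over 8,144 computed steps in which one molecule becomes two, none larger than 24 non-hydrogen atoms, the median of the corrections is -15.1 kcal/mol and four in five fall between -17.1 kcal/mol and -13.3 kcal/mol; without a class to go by, the estimate is the electronic reaction energy less 15.1 kcal/mol, give or take 2.0 kcal/mol. That margin comes from the steps counted, most of which lose a small molecule, and does not hold for every class: many steps that split a molecule take off about 18 kcal/mol. For the 66 steps counted in this class alone the correction has a median of -17.1 kcal/mol and spans -18.4 kcal/mol to -16.2 kcal/mol in four cases of five; this step lies inside that range. The finer rule puts the reaction energy in free energy of a further step of the class at its electronic reaction energy less 17.1 kcal/mol, margin 1.3 kcal/mol, as far as that range reaches from the median; what the margin covers is the correction's spread, not the error of a reaction energy. On this step the coarser rule gives -12.0 kcal/mol against -14.0 kcal/mol computed: 2.0 kcal/mol apart, inside the coarser rule's margin of 2.0 kcal/mol. With the class's median, 3.1 kcal/mol less 17.1 kcal/mol, the estimate for this step, -14.0 kcal/mol, meets the computed value to the tenth; on this step the class's rule is the closer of the two.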